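`O=[C:5]=[CH:9]Cl.FC[CH:7]=[O:2]>>O=[C:5]1[C@@H:9](Cl)[C@H:7](CF)[O:2]1`

`O=[C:5]=[CH:9]Cl.COC(=O)OC[CH:7]=[O:2]>>COC(=O)OC[C@H:7]1[C@H:9](Cl)[C:5](=O)[O:2]1`

The two reactions shown share their class: either one, taken from left to right as drawn, is a [2+2] cycloaddition of a ketene with a carbonyl compound to a beta-lactone.

The single change between the two structures is one substituent on the carbonyl partner: the fluoro member has a fluorine atom at the position where the methoxycarbonyloxy member has a methoxycarbonyloxy group, attached through an oxygen atom. On the left-hand side of each reaction stand two separate molecules. One is the ketene, in which C5 is doubly bonded to its oxygen and to C9, and C9 bears chlorine and hydrogen. The other is the carbonyl compound, in which C7 is doubly bonded to O2 and bears hydrogen. On the right-hand side stands one molecule with a four-membered ring. That ring runs through C5, C9, C7 and O2. The new bond C9-C7 forms between the two carbon atoms, and the new bond C5-O2 forms between the ketene's central carbon and the carbonyl oxygen. C9-C5 drops to a single bond, and C7-O2 drops to a single bond. In both members the changed group sits on the methylene carbon next to C7. On the right-hand side that methylene carbon stands outside the ring as a substituent on C7, so that one carbon lies between the group and C7 on each side.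

Reactants and products keep their gas-phase structures, and the solvent model is applied to these in a single-point calculation; for both members the reaction energy is taken between the separate, relaxed molecules of the two sides, right-hand side less left-hand side; neither the kind of energy nor the level changes: each number is an electronic reaction energy at B3LYP-D3(BJ)/def2-SVP; a difference of 1.0 kcal/mol or less is too close to call; above that, the lower reaction energy is the more negative or less positive one.

The fluoro member has a reaction energy of -39.9 kcal/mol in the gas phase, the methoxycarbonyloxy member one of -39.3 kcal/mol; neither is named as the lower, since 0.6 kcal/mol is too close to call.

In a conductor-like polarizable continuum model of toluene the reaction energy of the fluoro member is -40.4 kcal/mol and that of the methoxycarbonyloxy member -38.5 kcal/mol; the two differ by 1.9 kcal/mol, with the fluoro member the lower.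

The methoxycarbonyloxy member's reaction energy less the fluoro member's equals the energy of an exchange on paper, in which the methoxycarbonyloxy member's reaction runs forwards and the fluoro member's backwards.

Putting the conductor-like model of toluene in place of the gas phase shifts the fluoro member's reaction energy by -0.5 kcal/mol and the methoxycarbonyloxy member's by +0.8 kcal/mol; the difference reads +0.6 kcal/mol in the gas phase and +1.9 kcal/mol in the conductor-like model of toluene and so changes by 1.3 kcal/mol.

For 461 counted pairs from 357 reactions of the class, a pair's difference changes by a median of 0.2 kcal/mol, against 0.2 kcal/mol for a reaction energy alone, both as sizes; in eight pairs out of ten the change is 0.4 kcal/mol or less; a lower member is named in the gas phase in 393 pairs; in the conductor-like model of toluene that member stays lower in 387, gives way in none, and the call is too close in 6; the pairs counted for the class include this pair.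

Given a further pair from this class, the difference in the gas phase serves as the estimate in the conductor-like model of toluene, to within 0.4 kcal/mol eight times out of ten; of the 393 ranked pairs the ranking survives in 387; in this class one reaction energy alone shifts no more than a difference changes: 0.2 kcal/mol against 0.2 kcal/mol in the median; the accuracy of the continuum model is not what these counts test.

This pair's own difference changes by 1.3 kcal/mol between the two settings, outside the rule's 0.4 kcal/mol; in the gas phase no lower member can be named, while in the conductor-like model of toluene the fluoro member lies lower.

How often such an estimate holds was counted on some computed cases of the class; for further cases it may hold less often.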